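`CCOC(=O)[CH2:11]/[CH:3]=[CH:2]\[CH:4]=[CH:6]/[CH:5]=[CH2:8]`

Bonds to make and break, H11-C8 and H11-C11, read off this step: `CCOC(=O)[CH2:11]/[CH:3]=[CH:2]\[CH:4]=[CH:6]/[CH:5]=[CH2:8]>>CCOC(=O)\[CH:11]=[CH:3]/[CH:2]=[CH:4]\[CH:6]=[CH:5]/[CH3:8]`. The step drawn here, read from left to right, is a [1,7]-sigmatropic hydrogen shift.

The reactant is one open chain of seven carbons, labelled in order C11, C3, C2, C4, C6, C5, C8, and the molecule is an ethyl ester. C11 is the one saturated carbon of the chain. It bears H11, a second hydrogen and the ester group, through the carbonyl carbon, and its remaining bond goes to C3. Along the rest of the chain, three double bonds alternate with single bonds: C3-C2, C4-C6 and C5-C8. C3, C2, C4, C6 and C5 each bear one hydrogen and nothing else. C8 is a methylene end, bonded to C5 and to two hydrogens. C3-C2 and C4-C6 are both drawn cis.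

H11-C11 breaks and H11-C8 forms, so H11 ends up on the opposite end of the chain from the carbon it starts on. C3-C2 drops to a single bond, C4-C6 drops to a single bond, and C5-C8 drops to a single bond. C11-C3 rises to a double bond, C2-C4 rises to a double bond, and C6-C5 rises to a double bond. No carbon-carbon link forms or breaks anywhere, and the ester group takes no part in the bond changes as drawn.

New in the product: C8 is a methyl end, bearing the former H11 and its two original hydrogens, and C11 is a double-bond carbon bearing one hydrogen and the ester group. All three double bonds of the product are drawn cis.

B3LYP-D3(BJ)/def2-SVP, gas phase, for energies, geometries and harmonic frequencies alike; in this class one molecule passes through the saddle point, and both barriers count from the reactant at its lowest located minimum. Vibrations keep half a quantum each even at absolute zero: the zero-point energy; its change on the way to the saddle point goes into the barrier. This reaction's barrier: 21.0 kcal/mol in electronic energy, 18.2 kcal/mol with zero-point energy; the correction is -2.8 kcal/mol. Four in five of 333 counted reactions of the class show a correction from -3.0 kcal/mol to -2.2 kcal/mol, median -2.6 kcal/mol. A margin of 0.4 kcal/mol around the electronic barrier less 2.6 kcal/mol took in at least four in five of these reactions: keep it for a further reaction. What the median correction gives here, 18.4 kcal/mol, misses the computed 18.2 kcal/mol by 0.2 kcal/mol: inside the margin. On the same geometries the more reliable ωB97M-V/def2-TZVP gives this step an electronic barrier of 28.4 kcal/mol.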